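`O=C(C(F)(F)F)[C:4]#[N+:1][S-:2].CO[C@H](C)[CH:7]=[O:3]`

Carbon C4 of `O=C(C(F)(F)F)[C:4]#[N+:1][S-:2]` carries a carbonyl group that ends in a trifluoromethyl group, and along the chain from C4 to S2 the formal positive charge stands on N1 and the formal negative charge on S2. Carbon C7 of `CO[C@H](C)[CH:7]=[O:3]` is an aldehyde carbon, with O3 as its oxygen; next to it stands a stereocentre that bears a methoxy group and a methyl group. The reaction as drawn is `O=C(C(F)(F)F)[C:4]#[N+:1][S-:2].CO[C@H](C)[CH:7]=[O:3]>>CO[C@H](C)[C@H:7]1[C:4](C(=O)C(F)(F)F)=[N:1][S:2][O:3]1`. The step drawn here, read from left to right, is a 1,3-dipolar cycloaddition of a nitrile sulfide to a carbonyl group. This way round is one of two ways in which these two partners could add; calculation alone does not settle which way such partners take in an experiment. The left side holds two molecules and the right side one, `CO[C@H](C)[C@H:7]1[C:4](C(=O)C(F)(F)F)=[N:1][S:2][O:3]1`. Two bonds form: C4-C7 joins the carbon end of the nitrile sulfide to the aldehyde carbon, and S2-O3 joins its sulfur end to the aldehyde oxygen. No link between two atoms breaks as drawn. C7-O3 drops to a single bond. C4-N1, a triple bond on the left, stands as a double bond on the right. The product carries no formal charges. Its ring has five members: two carbons, a nitrogen, a sulfur and an oxygen. On that ring, the carbonyl group with its trifluoromethyl group sits on C4, and the carbon bearing the methoxy group sits on the adjacent C7. C7 is a stereocentre on the product side, drawn with one defined configuration. The class is one in which two molecules become one; for both reaction energies the reactant side's energy is taken off the product side's: a difference between the separate, relaxed molecules of the two sides; the level is B3LYP-D3(BJ)/def2-SVP in the gas phase, for geometries and harmonic frequencies too. For this step the calculation gives a reaction energy of -25.2 kcal/mol in electronic energy and of -21.7 kcal/mol with zero-point energy: its correction is +3.5 kcal/mol. Joining two molecules into one turns part of their free motion into vibrations; each vibration holds zero-point energy even at absolute zero, and the product side carries more of that energy. Over 22,029 computed steps of every class in which two molecules become one (up to 28 non-hydrogen atoms), the median of the corrections is +4.5 kcal/mol and four in five fall between +3.4 kcal/mol and +5.6 kcal/mol; for a step whose class is not counted, that gives: electronic reaction energy plus 4.5 kcal/mol, margin 1.1 kcal/mol. That margin comes from the classes counted, most of them cycloadditions, and holds less often outside them. Within the class, over 63 counted steps, the correction has its median at +3.7 kcal/mol; +3.1 kcal/mol to +4.6 kcal/mol holds four of five; the step told here stands inside that range. The reaction energy with zero-point energy of a further step of this class is estimated by its electronic reaction energy plus 3.7 kcal/mol, the margin being 0.9 kcal/mol, that range's farthest reach from its median; such a margin covers the correction alone and says nothing of how accurate either reaction energy is. For this step the coarser estimate is -20.7 kcal/mol, the computed value -21.7 kcal/mol: 1.0 kcal/mol away, inside the coarser rule's margin of 1.1 kcal/mol. With the class's median instead, -25.2 kcal/mol plus 3.7 kcal/mol makes -21.5 kcal/mol, 0.2 kcal/mol away from the computed -21.7 kcal/mol, inside the class's margin of 0.9 kcal/mol; here the class's rule comes nearer. With the geometries unchanged, a better level, ωB97M-V/def2-TZVP, gives this step an electronic reaction energy of -37.8 kcal/mol.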